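Let us begin with what the forecaster had on the board: the two structures, the bonds that change, the level, the medium and the question asked. It had no number from the calculation, neither an energy nor a length. Here is the step as drawn: `c1ccc([N-:5][N+:2]#[CH:3])cc1.C[C:9](CO)=[CH2:4]>>C[C@@:9]1(CO)[CH:3]=[N:2][N:5](c2ccccc2)[CH2:4]1`. As drawn, from left to right, this step is a 1,3-dipolar cycloaddition of a nitrile imine to an alkene. Partner A is `[CH:3]#[N+:2][N-:5]c1ccccc1`, which bears N2, C3 and N5, and partner B is `[CH2:4]=[C:9](C)CO`, which bears C4 and C9.

Let us read the drawing slowly. On partner A, C3 carries one hydrogen and is joined to N2, N2 is joined to N5, and N5 bears the phenyl group. On partner B, C9 bears a methyl group and a hydroxymethyl group and is doubly bonded to C4, a methylene end. Two bonds form, C3-C9 and N5-C4. The product is a five-membered ring holding C3, N2, N5, C4 and C9. C3-N2 drops from a triple to a double bond, C9-C4 drops to a single bond, and C9 becomes a quaternary centre.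

The forecaster reasoned that the phenyl group on N5 would calm the dipole somewhat. It expected this pairing, with the carbon end of the dipole going to C9 and the nitrogen end going to C4, to be the less comfortable one. It reasoned that the new C3-C9 bond would have to be made against the two substituents on C9. It argued that the methyl group should make C9 a little more nucleophilic and partly offset that cost, a premise that is probably mistaken, since a methyl group on C9 mainly makes the far carbon, C4, more nucleophilic. The hydroxymethyl group was thought to help only weakly. The forecaster assumed a cost for bringing two molecules together and judged the free-energy barrier from these points. The forecaster expected the step to give off energy, and it reasoned that the transition state should come early with both new bonds still long. It expected C3-C9 and N5-C4 to be fairly similar in length, with the carbon-carbon bond a little the shorter.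

Now to the calculation, which locates a saddle point with a single imaginary frequency of 352i cm-1. The path has a single stage. Let us take the two forming bonds one at a time. The optimised structure has a C3-C9 distance of 2.29 Å at the transition state. The forecast of 2.27 Å for C3-C9 was 0.02 Å too short, which counts as a hit. Turning to the other new bond, we find an N5-C4 distance of 2.44 Å. The forecast of 2.33 Å for N5-C4 was 0.11 Å too short, which counts as a hit. For scale, the finished ring has a C3-C9 distance of 1.52 Å at the product end of the path and an N5-C4 distance of 1.46 Å. The motion at the saddle point deserves a glance too: of the stretching of the two forming bonds in the imaginary mode, C3-C9 makes up 78%, and of the stretching of the two forming bonds in the imaginary mode, N5-C4 makes up 22%.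

How far have the bonds come? The bond orders are of Wiberg's kind, in the IAO basis and the charges are IAO charges, at B3LYP-D3(BJ)/def2-SVP. Around the forming ring we read a bond order of 0.25 for C3-C9 at the transition state and a bond order of 0.20 for N5-C4. In the bonds that the partners bring along, the calculation has a bond order of 2.12 for C3-N2, a bond order of 1.64 for C9-C4 and a bond order of 1.42 for N2-N5. Over the whole path, C3-C9 has made 26% of its change in bond order, and N5-C4 has made 21% of its change in bond order. The two forming bonds have made 23% of their change in bond order on average. On the look of the transition state, the blind forecast that the transition state would be early holds: this is an early transition state.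

What do the frontier orbitals look like? Partner A has the HOMO of partner A at -5.9 eV at B3LYP-D3(BJ)/def2-SVP and the LUMO of partner A at -1.5 eV at B3LYP-D3(BJ)/def2-SVP. Partner B has the HOMO of partner B at -7.0 eV at B3LYP-D3(BJ)/def2-SVP and the LUMO of partner B at 0.1 eV at B3LYP-D3(BJ)/def2-SVP. The gap from the HOMO of partner A to the LUMO of partner B at B3LYP-D3(BJ)/def2-SVP, 6.0 eV, is larger than the gap from the HOMO of partner B to the LUMO of partner A at B3LYP-D3(BJ)/def2-SVP, 5.6 eV. Next we write the charges on the board. C3 carries a charge of -0.21 e on C3 at the reactant end of the path and then a charge of -0.13 e on C3 at the transition state. N5 carries a charge of -0.22 e on N5 at the reactant end of the path and then a charge of -0.19 e on N5 at the transition state. Between the partners the calculation has a net charge of 0.01 e on partner A at the transition state and a net charge of -0.01 e on partner B at the transition state.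

Now the energies. Here the level is ωB97M-V/def2-TZVP//B3LYP-D3(BJ)/def2-SVP in the gas phase, energies are told in free energy (low modes after Grimme, 1 atm) and a barrier is measured from the separated molecules, save where something else is named. Let us split the saddle point into the cost of bending each partner and the interaction between them. The 11.2 kcal/mol of electronic energy to distort partner A, the 5.5 kcal/mol of electronic energy to distort partner B and the electronic interaction energy of -11.3 kcal/mol between them add up to the barrier of 5.4 kcal/mol in electronic energy above the separated molecules at B3LYP-D3(BJ)/def2-SVP in the gas phase. The surrounding medium enters next: going from the gas phase to the SMD (solvation model based on density) continuum model of acetonitrile at B3LYP-D3(BJ)/def2-SVP, in electronic energy, raises the barrier, counted from the separated molecules, by 1.2 kcal/mol. Going from the gas phase to the SMD (solvation model based on density) continuum model of toluene at B3LYP-D3(BJ)/def2-SVP, in electronic energy, moves the barrier, counted from the separated molecules, by 0.4 kcal/mol: the two values count as about the same. For the whole step the calculation has a reaction energy that comes to -49.0 kcal/mol in free energy (low modes after Grimme, 1 atm) between the separate, relaxed molecules of the two sides at ωB97M-V/def2-TZVP//B3LYP-D3(BJ)/def2-SVP in the gas phase. That leaves the height of the barrier across the levels. Keeping the structures of the saddle point and of the minima on both sides as B3LYP-D3(BJ)/def2-SVP gave them, the barrier in free energy (low modes after Grimme, 1 atm) above the separated molecules in the gas phase is 19.7 kcal/mol at B3LYP-D3(BJ)/def2-SVP, 25.3 kcal/mol at B3LYP/6-31G(d), 19.5 kcal/mol at PBE0-D3(BJ)/def2-SVP, 21.1 kcal/mol at PBE0-D3(BJ)/def2-TZVP and 23.1 kcal/mol at ωB97M-V/def2-TZVP. The blind forecast of 19.0 kcal/mol for the barrier in free energy (low modes after Grimme, 1 atm) above the separated molecules at ωB97M-V/def2-TZVP//B3LYP-D3(BJ)/def2-SVP in the gas phase was 4.1 kcal/mol too low.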